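Notes to self on the allyl aryl ether `[CH2:9]=[CH:10][CH2:2][O:7][c:6]1cc[cH:3][c:8](C(F)F)[cH:1]1`. As drawn, O7 sits on ring carbon C6 and carries the allyl chain through the methylene C2, which leads on to C10 and the terminal C9. Next to C6 in the ring is C1, which bears a hydrogen. On the other side of C1 comes C8, and C8 holds the difluoromethyl group. The product is `[CH2:2]=[CH:10][CH2:9][C@H:1]1[C:6](=[O:7])C=C[CH:3]=[C:8]1C(F)F`. To get there, O7-C2 breaks and C1-C9 forms. C6-O7 rises to a double bond, C2-C10 rises to a double bond, and C10-C9 drops to a single bond. C1 ends up with four single bonds. Six of the labelled atoms make the ring at the transition state, and its shape is a boat.

What would one guess from the drawing alone? The forecaster reasoned that a boat arrangement should cost more than a chair, so the climb should lie above that of a plain ether of this type going through a chair. It thought that the difluoromethyl group on C8, right beside the carbon receiving the allyl end, would push both the barrier and the reaction energy upward. The forecaster argued that the group's pull on the ring electrons should add a small further increase to the barrier. For the energy balance, the forecaster reasoned that the ring gives up its special stabilisation in exchange for a carbonyl group and a carbon-carbon bond, so the dienone should lie moderately above the ether.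

Convention before any number: energies are given in electronic energy at ωB97M-V/def2-TZVP//B3LYP-D3(BJ)/def2-SVP in the gas phase, unless something else is named, and a barrier is counted from the reactant at its lowest located minimum. For this saddle point the calculation finds a 43.4 kcal/mol barrier in electronic energy above the reactant at its lowest located minimum at ωB97M-V/def2-TZVP//B3LYP-D3(BJ)/def2-SVP in the gas phase. On the height of the climb, the blind forecast of 38.0 kcal/mol for the barrier in electronic energy above the reactant at its lowest located minimum at ωB97M-V/def2-TZVP//B3LYP-D3(BJ)/def2-SVP in the gas phase came out 5.4 kcal/mol too low. The blind forecast of 8.0 kcal/mol for the reaction energy in electronic energy between the separate, relaxed molecules of the two sides at ωB97M-V/def2-TZVP//B3LYP-D3(BJ)/def2-SVP in the gas phase came out 0.6 kcal/mol too low, which counts as a hit.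

Now the same saddle point in other kinds of energy. Zero-point energy is the vibrational energy that a molecule keeps even in its lowest vibrational state. Adding it here, going from electronic energy to electronic energy with zero-point energy at B3LYP-D3(BJ)/def2-SVP in the gas phase lowers the barrier, counted from the reactant at its lowest located minimum, by 1.7 kcal/mol. One kind further on, going from electronic energy to enthalpy at B3LYP-D3(BJ)/def2-SVP in the gas phase lowers the barrier, counted from the reactant at its lowest located minimum, by 1.9 kcal/mol. With the harmonic free energy, going from electronic energy to free energy (harmonic, 1 atm) at B3LYP-D3(BJ)/def2-SVP in the gas phase moves the barrier, counted from the reactant at its lowest located minimum, by 0.7 kcal/mol, which counts as about the same. Treating the low modes differently, going from electronic energy to free energy (low modes after Grimme, 1 atm) at B3LYP-D3(BJ)/def2-SVP in the gas phase lowers the barrier, counted from the reactant at its lowest located minimum, by 1.2 kcal/mol. Changing the standard state of the harmonic version leaves me with a 42.6 kcal/mol barrier in free energy (harmonic, 1 M) above the reactant at its lowest located minimum at ωB97M-V/def2-TZVP//B3LYP-D3(BJ)/def2-SVP in the gas phase.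

Last, the starting point of the count: taken from the end of the path itself, the result is a 43.4 kcal/mol barrier in electronic energy above the minimum at the reactant end of the path at ωB97M-V/def2-TZVP//B3LYP-D3(BJ)/def2-SVP in the gas phase.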